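What the forecaster had before it was limited. It saw the drawn structures, the bonds that change, the level of theory, the medium and the question put to it. It saw no number from the calculation: no energy, no length, no bond order, no charge. The discussion below keeps apart what can be read from the drawing and what only the calculation supplies.

The reaction as drawn is `CC[N+:1](=[CH2:2])[O-:4].C/[CH:3]=[CH:6]/C(F)(F)F>>CC[N:1]1[CH2:2][C@@H:3](C)[C@H:6](C(F)(F)F)[O:4]1`. The step drawn here, read from left to right, is a 1,3-dipolar cycloaddition of a nitrone to an alkene. In this case, partner A is `[CH2:2]=[N+:1]([O-:4])CC`, which bears N1, C2 and O4, and partner B is `C/[CH:3]=[CH:6]/C(F)(F)F`, which bears C3 and C6.

In partner A, N1 carries an ethyl group and a formal positive charge, C2 is a methylene end joined to N1 by a double bond, and O4 carries a formal negative charge. In partner B, C3 carries a methyl group, C6 carries the trifluoromethyl group, and the two carbons share a double bond. Two bonds form, C2-C3 and O4-C6. In the product, N1, C2, C3, C6 and O4 make up a five-membered ring.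

From these structures the forecaster reasoned that the two new bonds would form in a single transition state. It reasoned that the trifluoromethyl group would draw density from C6 and, through the double bond, from C3. The forecaster expected O4 to be the richer end of the dipole and C6 to be the more electrophilic carbon (probably a mistake, as the usual picture gives that role to C3), so on that premise O4-C6 should be somewhat more developed than C2-C3. The methyl group on C3 was thought to add a cost to the approach of C2, which would lengthen that partial bond. The forecaster judged that the unsubstituted C2 would keep the barrier relatively low and that the electron-poor alkene would help; substitution on both alkene carbons would push it back up. It reasoned from these opposing effects toward a single figure for the barrier, and it guessed a length for each forming bond. The forecaster inferred from those lengths and a small asynchrony that the transition state would be central.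

The geometry of the calculation comes first, beginning at the carbon end of the new ring. The calculation has C2-C3 at 1.55 Å at the product end of the path and C2-C3 at 2.10 Å at the transition state. The forecast of 2.28 Å for C2-C3 is 0.18 Å longer than the calculated value.

On the oxygen side, the optimised structures have O4-C6 at 1.42 Å at the product end of the path and O4-C6 at 2.13 Å at the transition state. The forecast of 2.18 Å for O4-C6 is 0.05 Å longer than the calculated value and counts as a hit.

Lengths alone leave the electronic state of these bonds open. By bond order is meant the Wiberg bond order in the IAO basis, by charge the IAO charge, at B3LYP-D3(BJ)/def2-SVP. The two new bonds show C2-C3 with a bond order of 0.44 at the transition state and O4-C6 with a bond order of 0.34. Elsewhere in the ring stand C2-N1 with a bond order of 1.34, C3-C6 with a bond order of 1.46 and N1-O4 with a bond order of 1.24. Expressed as progress, C2-C3 stands at 44% of its change in bond order, and O4-C6 stands at 34% of its change in bond order. The blind forecast that O4-C6 would be more developed than C2-C3 does not hold. The two forming bonds have made 39% of their change in bond order on average, with a synchronicity of 0.87 at the transition state.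

The position of the saddle point on the path is the next matter. The blind forecast that the transition state would be central does not hold: this is an early transition state. Along the path the bonds change in one stage. Charge also moves between the two molecules. Partner A has given up 0.04 e of charge at the transition state, and partner B has taken up 0.04 e of charge at the transition state.

Energies now enter, and unless something else is named, barriers are counted from the separated molecules and given in electronic energy, in the gas phase, at ωB97M-V/def2-TZVP//B3LYP-D3(BJ)/def2-SVP. Over the whole step the calculation has a reaction energy of -35.0 kcal/mol at ωB97M-V/def2-TZVP//B3LYP-D3(BJ)/def2-SVP in the gas phase, in electronic energy, between the separate, relaxed molecules of the two sides.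

The climb to the saddle point can be split by partner. The 14.6 kcal/mol of electronic energy to distort partner A, the 11.6 kcal/mol of electronic energy to distort partner B and the electronic interaction energy of -19.6 kcal/mol between them add up to the barrier of 6.6 kcal/mol in electronic energy above the separated molecules at B3LYP-D3(BJ)/def2-SVP in the gas phase.

The medium is one variable to examine. Going from the gas phase to the SMD (solvation model based on density) continuum model of toluene at B3LYP-D3(BJ)/def2-SVP, in electronic energy, raises the barrier, counted from the separated molecules, by 1.3 kcal/mol. Going from the gas phase to the SMD (solvation model based on density) continuum model of acetonitrile at B3LYP-D3(BJ)/def2-SVP, in electronic energy, raises the barrier, counted from the separated molecules, by 1.3 kcal/mol.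

The remaining variable is the method. With the saddle point and the minima on both sides kept as optimised at B3LYP-D3(BJ)/def2-SVP, the barrier in electronic energy above the separated molecules in the gas phase comes to 6.6 kcal/mol at B3LYP-D3(BJ)/def2-SVP, 6.4 kcal/mol at B3LYP-D3(BJ)/6-31G(d), 7.6 kcal/mol at M06-2X/6-31G(d), 8.7 kcal/mol at ωB97X-D/def2-SVP and 12.6 kcal/mol at ωB97M-V/def2-TZVP. The blind forecast of 14.0 kcal/mol for the barrier in electronic energy above the separated molecules at ωB97M-V/def2-TZVP//B3LYP-D3(BJ)/def2-SVP in the gas phase lies 1.4 kcal/mol over the calculated value and counts as a hit.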